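In `C=[C:2](C)[CH:1]=O`, the carbonyl carbon C1 carries the oxygen and one hydrogen and is bonded to C2, which in turn bears a methyl group and a terminal methylene group. In `CC[NH:8]C`, N8 carries an ethyl group, a methyl group and the hydrogen H8. The step as drawn is `C=[C:2](C)[CH:1]=O.CC[NH:8]C>>CC[N:8](C)[CH:1]=O.C=[CH:2]C`. Two bonds form, N8-C1 and H8-C2, and two break, N8-H8 and C2-C1. The products are `CC[N:8](C)[CH:1]=O` and `C=[CH:2]C`: the formyl group has passed from C2 to N8, and H8 has passed from N8 to C2, in the same step. At the saddle point the reacting atoms N8, H8, C2 and C1 form a ring of four atoms.

The saddle point and the minima on both sides were optimised at B3LYP-D3(BJ)/def2-SVP, and every other level considered here is a single point on those geometries. How high does this saddle point stand at the level of the geometry? And what does each other level give for the same structures? Energies are given in electronic energy at B3LYP-D3(BJ)/def2-SVP in the gas phase, unless something else is named, and a barrier is counted from the separated molecules. For the geometry's own level, the calculation gives a 56.2 kcal/mol barrier in electronic energy above the separated molecules at B3LYP-D3(BJ)/def2-SVP in the gas phase. The two sides of the step are separated by a reaction energy of -15.0 kcal/mol in electronic energy between the separate, relaxed molecules of the two sides at B3LYP-D3(BJ)/def2-SVP in the gas phase.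

Next in line is a single point on the same geometries. It yields a 63.8 kcal/mol barrier in electronic energy above the separated molecules at B3LYP/def2-SVP//B3LYP-D3(BJ)/def2-SVP in the gas phase. For the two sides of the step, the computed value is a reaction energy of -14.5 kcal/mol in electronic energy between the separate, relaxed molecules of the two sides at B3LYP/def2-SVP//B3LYP-D3(BJ)/def2-SVP in the gas phase. Set against the geometry's own level, going from B3LYP-D3(BJ)/def2-SVP to B3LYP/def2-SVP//B3LYP-D3(BJ)/def2-SVP, in electronic energy in the gas phase, raises the barrier, counted from the separated molecules, by 7.6 kcal/mol.

One more single point on those geometries remains. What barrier does it give for this saddle point? On those same geometries, the last single point yields a 61.2 kcal/mol barrier in electronic energy above the separated molecules at M06-2X/def2-TZVP//B3LYP-D3(BJ)/def2-SVP in the gas phase. Between the two sides of the step stands a reaction energy of -13.6 kcal/mol in electronic energy between the separate, relaxed molecules of the two sides at M06-2X/def2-TZVP//B3LYP-D3(BJ)/def2-SVP in the gas phase. Set against the geometry's own level once more, going from B3LYP-D3(BJ)/def2-SVP to M06-2X/def2-TZVP//B3LYP-D3(BJ)/def2-SVP, in electronic energy in the gas phase, raises the barrier, counted from the separated molecules, by 5.0 kcal/mol.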